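The question is which bonds change in this step and what barrier the calculation gives for it. In `COc1ccc([N+:4]([BH3-:9])=[CH2:7])cc1>>COc1ccc([N:4]([BH2:9])[CH3:7])cc1`, three groups sit on N4: a benzene ring with a methoxy group at the position opposite the nitrogen, the boron atom B9, and the methylene end C7, joined to N4 by a double bond. As drawn, from left to right, this step is a hydride shift from boron to carbon in the Lewis adduct of a borane and an imine. The step starts from the Lewis adduct of the borane and the imine, and the B-N bond stays; the saddle point and the path are computed here for that adduct alone, in the gas phase. The reactant `[BH3-:9][N+:4](=[CH2:7])c1ccc(OC)cc1` carries a formal positive charge on N4 and a formal negative charge on B9. B9 bears three hydrogens, H9 among them, and C7 bears two. B9 and C7 are both bonded to N4, so H9 passes between two neighbours of the same nitrogen. B9-H9 breaks and H9-C7 forms. C7-N4 drops to a single bond. The product `[BH2:9][N:4]([CH3:7])c1ccc(OC)cc1` is neutral as drawn, with no formal charge on N4 or B9. In it, N4 has three single bonds: to the ring, to B9 and to C7. C7 is now a methyl carbon, and B9 bears two hydrogens. All barriers rest on electronic energies from B3LYP-D3(BJ)/def2-SVP; nothing was optimised in a solvent model: the gas-phase geometries are kept, and the energy in such a model is computed on them as they are; a barrier is counted from the reactant at its lowest located minimum. For this step a barrier of 28.0 kcal/mol in the gas phase stands beside one of 29.6 kcal/mol in a conductor-like polarizable continuum model of toluene: the change of medium shifts the barrier by +1.6 kcal/mol. Taking the 108 counted steps of the class together, the median shift of the barrier is +1.4 kcal/mol; eight of ten lie between +1.0 kcal/mol and +1.8 kcal/mol; this step belongs to those counted and lies within that span. Turning to a further step of this class, add 1.4 kcal/mol to its barrier in the gas phase to estimate the one in the conductor-like model of toluene; that estimate has a margin of 0.4 kcal/mol, the farthest that the span runs from its median; such a margin leaves the continuum model's own error aside. This step's barrier by the rule is 28.0 kcal/mol plus 1.4 kcal/mol, which is 29.4 kcal/mol, beside 29.6 kcal/mol computed in the conductor-like model of toluene; the gap, 0.2 kcal/mol, lies inside the margin; the barrier in the gas phase, left as it is, lies 1.6 kcal/mol from the value computed in the conductor-like model of toluene.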